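The forecaster thought of the empty p orbital on boron as soon as the two structures came into view. Those structures are `C[B:3](C)[C@H:1]1[CH:2]=[CH:6][C:7](CC#N)=[CH:8]1>>C[B:3](C)[C@@H:2]1[CH:1]=[CH:8][C:7](CC#N)=[CH:6]1`. As drawn, from left to right, this step is a [1,5]-sigmatropic shift of a boryl group around a cyclopentadiene ring. The two sides of this step are mirror images of one molecule, which a drawing without stereo marks does not show: the step is degenerate.

The drawing can be read atom by atom. The ring has five carbons: C1, C2, C6, C7 and C8. On the left, boron carries two methyl groups and is joined to C1, and the cyanomethyl group stands on C7. On the right, the same boron is joined to C2, and the cyanomethyl group still stands on C7. As drawn, B3-C1 breaks and B3-C2 forms. In the ring, C1-C8 and C6-C7 rise to double bonds, while C2-C6 and C7-C8 drop to single bonds.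

The forecaster pictured boron bridging C1 and C2 at the transition state, bound roughly equally to both carbons. It reasoned that the empty orbital could engage the neighbouring ring pi bond while the bond to C1 was still partly intact. The forecaster argued that the ring could spread charge across its remaining carbons, and that the bridged structure should be intrinsically easy to reach. The forecaster reasoned that C7 would stay outside the two migration termini and that its group should leave the two ends almost alike. It concluded that the step should be nearly thermoneutral and that the transition state would lie midway along the path. The forecaster expected the two partial bonds to boron to be close to equal at that point, each stretched beyond a normal single bond. It reasoned that the cyano group should draw a little electron density through the methylene spacer. It thought that the ring would then donate somewhat less into boron and that the barrier should be nudged slightly upward. The forecaster then fixed one figure for the barrier and one for each partial bond.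

Three questions remain for the calculation: the lengths of the two partial bonds, how far those bonds have changed, and the height of the barrier. The calculation locates the saddle point with a single imaginary frequency of 298i cm-1. The bond that is to break enters with a B3-C1 distance of 1.62 Å at the reactant end of the path, and the optimised saddle structure shows a B3-C1 distance of 1.80 Å at the transition state. The forecast of 1.92 Å for B3-C1 was 0.12 Å too long, which counts as a hit. On the side of the bond that forms, the same structure has a B3-C2 distance of 1.80 Å. The forecast of 1.92 Å for B3-C2 was 0.12 Å too long, which counts as a hit. Next comes a B3-C2 distance of 1.62 Å at the product end of the path.

How far the bonds have come is a matter of bond orders and charges. Here by bond order is meant the Wiberg bond order in the IAO basis, by charge the IAO charge, at B3LYP-D3(BJ)/def2-SVP. The saddle structure carries a bond order of 0.51 for B3-C1 at the transition state and a bond order of 0.51 for B3-C2. B3-C2 has covered 53% of the way to its product bond order, and B3-C1 has covered 47% of the way to its product bond order. The two forming and breaking bonds have made 50% of their change in bond order on average. The blind forecast that the transition state would be central holds: the saddle point is central.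

The same structure has a synchronicity of 0.94 at the transition state. Of the stretching of the two forming and breaking bonds in the imaginary mode, B3-C2 makes up 50%, and of the stretching of the two forming and breaking bonds in the imaginary mode, B3-C1 makes up 50%. Next to the two carbons that exchange boron, the ring has a bond order of 1.30 for C1-C8 at the transition state and a bond order of 1.30 for C2-C6. Around C7, it has a bond order of 1.42 for C6-C7 and a bond order of 1.42 for C7-C8.

The charges are best read in pairs, each atom at two places on the path. Boron has a charge of 0.35 e on B3 at the reactant end of the path, set beside a charge of 0.30 e on B3 at the transition state. The carbon that gives up boron has a charge of -0.23 e on C1 at the reactant end of the path, set beside a charge of -0.19 e on C1 at the transition state. The carbon that receives it has a charge of -0.14 e on C2 at the reactant end of the path, set beside a charge of -0.19 e on C2 at the transition state.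

That leaves the energy of the shift. What follows is free energy (harmonic, 1 M) at ωB97M-V/def2-TZVP on geometries from B3LYP-D3(BJ)/def2-SVP in the gas phase wherever nothing else is named, with each barrier counted from the minimum at the reactant end of the path. The two ends of the path are separated by a reaction energy in free energy (harmonic, 1 M) between the minima at the two ends of the path at ωB97M-V/def2-TZVP//B3LYP-D3(BJ)/def2-SVP in the gas phase that comes to 0.2 kcal/mol. The surroundings come next. Going from the gas phase to the SMD (solvation model based on density) continuum model of acetonitrile at B3LYP-D3(BJ)/def2-SVP, in electronic energy, moves the barrier, counted from the reactant at its lowest located minimum, by 0.2 kcal/mol, which counts as about the same. Going from the gas phase to the SMD (solvation model based on density) continuum model of toluene at B3LYP-D3(BJ)/def2-SVP, in electronic energy, moves the barrier, counted from the reactant at its lowest located minimum, by 0.1 kcal/mol, which counts as about the same. The barrier itself can now be followed across the methods. Keeping the structures of the saddle point and of the minima on both sides as B3LYP-D3(BJ)/def2-SVP gave them, the barrier in free energy (harmonic, 1 M) above the minimum at the reactant end of the path in the gas phase is 5.5 kcal/mol at B3LYP-D3(BJ)/def2-SVP, 6.1 kcal/mol at B3LYP/6-31G(d), 2.8 kcal/mol at PBE0-D3(BJ)/def2-SVP, 3.7 kcal/mol at PBE0-D3(BJ)/def2-TZVP and 5.3 kcal/mol at ωB97M-V/def2-TZVP. The blind forecast of 12.5 kcal/mol for the barrier in free energy (harmonic, 1 M) above the minimum at the reactant end of the path at ωB97M-V/def2-TZVP//B3LYP-D3(BJ)/def2-SVP in the gas phase was 7.2 kcal/mol too high.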